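In `C([CH:9][C@@H]1CN/C(N1)=N/[H])C/C=C(/CO)C.[CH2:2]=[CH:7]C(OC)=O>>C(/C)(=C/CC[C@H:9]([C@@H]1CN/C(=N/[H])N1)[CH2:2][CH:7]C(OC)=O)CO` one bond has to be made, C9-C2, and none has to break. C2-C7 falls to a single bond. What happens here is an addition of a carbon radical to an alkene bearing an acceptor group.

Now I look at the neighbours, one atom at a time. C9 is the radical carbon. It carries one hydrogen, a ring carbon and an open carbon chain. That ring has five members, three carbons and two nitrogens. The chain holds an alkene of its own and ends in an alcohol, and neither group is touched in this step. On the other partner, C2 is a bare methylene end with two hydrogens. C7 carries one hydrogen and the ester group. In the product the radical carbon is C7, right beside that ester group, and C9 bears four different groups.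

Two questions come next. How close are C9 and C2 at the transition state? How far has C2-C7 stretched there? I take the new bond now. The transition state shows C9-C2 measuring 2.32 Å at the transition state. Beside it I set C9-C2 at 1.55 Å at the path's product end.

Now the alkene bond, in three pictures: C2-C7 at 1.32 Å at the path's start, C2-C7 at 1.35 Å at the transition state and C2-C7 at 1.48 Å at the product end of the path.

So much for geometry. How high is the climb? For the energies, the zero is the two partners' complex, in gas-phase electronic energy. The neural network potential OrbMol v2 gave energies and coordinates. The computation gives a 6.4 kcal/mol barrier. The barrier starts from a single conformer and arrangement of the partners, and a lower one may exist.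

Where does the step finish? I write down a -26.3 kcal/mol reaction energy from the first minimum to the last. The potential mimics ωB97M-V/def2-TZVPD.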